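How high is the barrier when this cyclohexyl azide adds to the alkyne on the sulfur ring, and how long are the two new bonds at the saddle point?

Let us begin with the drawn structures, and read them slowly: `OC[C@@]1([C:7]#[CH:2])S[C@H](C[C@@H]1O)n1c(=O)nc(N)cc1.C1C([N:5]=[N+:6]=[N-:3])CCCC1>>C1C(CCCC1)[n:5]1[n:6][n:3][c:7]([cH:2]1)[C@@]1(S[C@@H](n2ccc(nc2=O)N)C[C@@H]1O)CO`. On the left stands the substrate. Its five-membered ring holds one sulfur atom. The ring carbon on one side of the sulfur carries, through nitrogen, a second ring with an amino group and a carbonyl group. The ring carbon on the other side of the sulfur carries a hydroxymethyl group and the alkyne, and a hydroxyl group stands on the ring carbon next to it. In the alkyne, C7 is bonded to the ring and C2 is the terminal carbon with its one hydrogen. The other reactant is the cyclohexyl azide, a chain of three nitrogens: N5 bears the cyclohexyl ring, N6 stands in the middle with a formal positive charge, and N3 is the terminal nitrogen with a formal negative charge. On the right, a five-membered triazole ring has replaced the triple bond. The two bonds that form are C2-N5 and C7-N3.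

The reaction is a cycloaddition of an azide to a terminal alkyne that gives the 1,4-triazole.

Let us hear a forecast first. The forecaster saw the structures, the bonds that change, the method and what was asked, and no number. The forecaster judged that the alkyne would be only weakly activated. It reasoned that the quaternary ring carbon should withdraw electrons only modestly. The forecaster thought the cyclohexyl group would act as a plain alkyl donor. It concluded that the barrier should mainly be the cost of bending the azide and the alkyne. The forecaster reasoned that attraction between the two partners should add to that cost. It thought that some of this contact might remain at the transition state. On the geometry, the forecaster expected C2-N5, the bond from the substituted nitrogen, to be the more advanced of the two. It reasoned that the open terminal carbon C2 should reinforce this tendency. It expected the quaternary centre beside C7 to hold N3 further away.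

Now the calculation. A neural network potential named OrbMol v2 yielded the structures and energies. The potential imitates ωB97M-V/def2-TZVPD. Geometries and energies both carry a correction from a small network trained on related steps at the potential's target DFT level. For every energy here, the scale is gas-phase electronic energy, from the complex of the two partners.

So how high is the climb? The computation shows a 27.3 kcal/mol barrier. The blind forecast of 25.0 kcal/mol for the barrier lies 2.3 kcal/mol under the calculated value. The step as a whole comes with a -70.1 kcal/mol reaction energy, from start to end of the path. The start is one located arrangement of the partners, in one conformer, which need not be the lowest.

Turn now to the structure of the transition state. GFN2-xTB yielded the Wiberg bond orders and the charges. Among the bonds of the reactants, the structure shows C2-C7 with a bond order of 2.57 at the transition state, N5-N6 with a bond order of 1.51 and N6-N3 with a bond order of 2.04. The two new bonds appear as C2-N5 with a bond order of 0.24 and C7-N3 with a bond order of 0.25. Between the partners, the substrate has given up electron density at the saddle point, and the cyclohexyl azide has taken up electron density at the transition state.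

For a yardstick, the triazole ring of the product has a C2-N5 distance of 1.35 Å at the end of the path and C7-N3 at 1.36 Å at the product end.

Now your question on the lengths: the calculation places C2-N5 at 2.16 Å in the transition structure. The guess of 2.05 Å for C2-N5 is 0.11 Å shorter than the calculated value. The other new bond is C7-N3 at 2.17 Å in the transition structure. The guess of 2.27 Å for C7-N3 is 0.10 Å longer than the calculated value.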